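`FC(F)(F)Oc1co[c:1]([N:2]=[N+:3]=[N-:9])[n:8]1>>FC(F)(F)Oc1co[c:1]2[n:2][n:3][n:9][n:8]12`

`c1c[n:8][c:1]([N:2]=[N+:3]=[N-:9])o1>>c1c[n:8]2[n:9][n:3][n:2][c:1]2o1`

Read from left to right, both reactions drawn here are of one class: each is an azide-tetrazole ring closure.

The one change between the two structures lies on the ring carbon bonded to N8: the trifluoromethoxy member carries a trifluoromethoxy group there, attached through its oxygen, and the hydrogen member carries a hydrogen atom. Each reactant is an oxazole, a five-membered ring of three carbons, one oxygen and one nitrogen, with an azide group on the carbon that lies between the ring oxygen and the ring nitrogen. In both reactions that carbon is C1 and the ring nitrogen is N8; the azide chain runs N2, N3, N9, with N2 on C1 and N9 at the free end. N8-N9 forms, joining the free end of the azide to the ring nitrogen, and no bond breaks as drawn. C1, N2, N3, N9 and N8 now close a ring, and C1-N8 stands in both rings of the product. The carbon that bears the varied group is next to N8, an atom that gains a bond. Each product is a bicycle of two five-membered rings sharing one bond, a tetrazole fused to the oxazole, and it keeps the group or hydrogen atom of its reactant.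

One set of geometries, from B3LYP-D3(BJ)/def2-SVP, serves both kinds of energy, and the harmonic frequencies come from there too; no lower barrier is named where the two lie within 1.0 kcal/mol; all barriers here come from one level, B3LYP-D3(BJ)/def2-SVP, in the gas phase; both members' barriers are counted from the reactant at its lowest located minimum; the free energies are for 298.15 K, each molecule taken as an ideal gas at 1 atm.

In electronic energy the barrier is 32.8 kcal/mol for the trifluoromethoxy member and 29.5 kcal/mol for the hydrogen member; between the two lies a gap of 3.3 kcal/mol, the hydrogen member being the lower.

In free energy one finds a barrier of 33.3 kcal/mol for the trifluoromethoxy member and of 30.0 kcal/mol for the hydrogen member; the hydrogen member's is the lower by 3.3 kcal/mol.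

From electronic energy to free energy the trifluoromethoxy member's barrier moves by +0.5 kcal/mol and the hydrogen member's by +0.5 kcal/mol; the gap, the hydrogen member's barrier less the trifluoromethoxy member's, stays at -3.3 kcal/mol: unchanged to the tenth.

Among 424 counted pairs that 368 reactions of the class form, 0.3 kcal/mol is the median size of a barrier's move and 0.1 kcal/mol that of a gap's; eight of ten gaps move by 0.3 kcal/mol or less; of the 82 pairs whose gap is called in electronic energy, the order in free energy is the same in 79, the reverse in none and too close to call in 3; the count takes in this pair too.

With a further pair of the class in view, the estimate of the gap in free energy is the gap in electronic energy, to within 0.3 kcal/mol in eight cases of ten; against a gap's 0.1 kcal/mol, a barrier's own median move is 0.3 kcal/mol: twice as much or more; how true the harmonic treatment is lies outside these numbers.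

Here the gap moves by 0.0 kcal/mol, which is within the allowance of 0.3 kcal/mol; the order of the two holds, with the hydrogen member the lower in electronic energy as in free energy.

How often such an estimate holds was counted on some computed cases of the class; for further cases it may hold less often.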